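`CO/[CH:3]=[CH:2]/[CH:8]=[CH2:4].O=C[C:1](Br)=[CH2:6]`

Six atoms make up the ring in which the bonds change: C4, C8, C2 and C3 of the diene, with C1 and C6 of its partner. For the methoxy member the reaction is `CO/[CH:3]=[CH:2]/[CH:8]=[CH2:4].O=C[C:1](Br)=[CH2:6]>>CO[C@H:3]1[CH:2]=[CH:8][CH2:4][C@@:1](Br)(C=O)[CH2:6]1`. The methyl member starts from the diene `[CH2:4]=[CH:8]/[CH:2]=[CH:3]/C` and the same partner, `[CH2:6]=[C:1](Br)C=O`. Two bonds form, C4-C1 and C3-C6, and a ring closes. C8-C2 rises to a double bond. C4-C8 drops to a single bond, as do C2-C3 and C1-C6. The transition state of each member is endo, with the aldehyde's carbonyl group s-cis to the reacting C1-C6 double bond.

The group that varies stands on C3: a methoxy group in one member, a methyl group in the other. C3 is itself an atom that gains a bond, the new C3-C6. C4 stands at the other end of the diene. In the product, C3 bears the group and is joined to C2, one end of the ring's double bond. What does the exchange of groups do to the barrier? And which of the two new bonds responds at the transition state?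

How high is each barrier? What follows is electronic energy at ωB97M-V/def2-TZVP on geometries from B3LYP-D3(BJ)/def2-SVP in the gas phase wherever nothing else is named, with each barrier counted from the separated molecules. For this exchange of groups, from the methyl member to the methoxy member the barrier in electronic energy above the separated molecules at ωB97M-V/def2-TZVP//B3LYP-D3(BJ)/def2-SVP in the gas phase goes up by 1.7 kcal/mol, from 15.8 kcal/mol to 17.5 kcal/mol.

What happens at the carbon that carries the group? By bond order is meant the Wiberg bond order in the IAO basis, at B3LYP-D3(BJ)/def2-SVP. The bond to ask about here is C3-C6. The two members are about the same in the mean share of their change in bond order that the two forming bonds have made and the share of its change in bond order that C3-C6 has made, all at the transition state.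

Which of the two new bonds has come further in each member? C3-C6 is further along than C4-C1 at the transition state of the methoxy member, and at the transition state of the methyl member, C3-C6 is further along than C4-C1.

What of C4-C1, at the other end of the diene from the group? C4 carries only hydrogens in both members, and C1 bears bromine and the aldehyde group in both. The share of its change in bond order that C4-C1 has made at the transition state of the methyl member, 22%, is smaller than that at the transition state of the methoxy member, 29%.

With each new bond placed, the next question is how evenly the two change. The synchronicity at the transition state of the methoxy member, 0.77, is larger than that at the transition state of the methyl member, 0.63. And where on the path does the saddle point stand? The transition state is early in both members.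

Both products are six-membered rings, with bromine and the aldehyde group on C1 and the varied group on C3. What energy separates each product from its reactants? The reaction energy in electronic energy between the separate, relaxed molecules of the two sides at ωB97M-V/def2-TZVP//B3LYP-D3(BJ)/def2-SVP in the gas phase for the methyl member, -47.6 kcal/mol, is lower than that for the methoxy member, -44.2 kcal/mol.

And the barriers at the level of the geometries? The barrier in electronic energy above the separated molecules at B3LYP-D3(BJ)/def2-SVP in the gas phase for the methoxy member, 10.9 kcal/mol, is higher than that for the methyl member, 8.9 kcal/mol.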